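Two bonds have to be made in `CC(C)[C:8](C)=[C:4]=O.FC(F)(F)[CH:9]=[O:3]>>CC(C)[C@:8]1(C)[C:4](=O)[O:3][C@@H:9]1C(F)(F)F`: C8-C9 and C4-O3. As drawn, from left to right, this step is a [2+2] cycloaddition of a ketene with a carbonyl compound to a beta-lactone. No bond is lost outright on the drawn structures: C8-C4 drops to a single bond, and C9-O3 drops to a single bond.

One partner, `C[C:8](=[C:4]=O)C(C)C`, is a disubstituted ketene. Its central carbon, C4, carries two double bonds, one to C8 and one to the unlabelled oxygen, and bears neither hydrogen nor any other substituent. The other end of that unit, C8, bears a methyl group and an isopropyl group. The second partner, `[O:3]=[CH:9]C(F)(F)F`, is trifluoroacetaldehyde. Its carbonyl carbon, C9, bears a hydrogen and a trifluoromethyl group, and its double bond runs to O3, which has no other neighbour.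

Each new bond joins an atom of one partner to an atom of the other: C8 of the ketene meets C9 of the aldehyde, and C4 of the ketene meets O3 of the aldehyde. The unlabelled oxygen on C4 takes part in neither new bond, and the methyl, isopropyl and trifluoromethyl groups stay attached through the bonds they had.

The product, `CC(C)[C@:8]1(C)[C:4](=O)[O:3][C@@H:9]1C(F)(F)F`, holds a new four-membered ring of three carbons and one oxygen, closed by C8-C9 and C4-O3. In it C4 keeps its double bond to the unlabelled oxygen and now bears O3, C8 is a quaternary carbon, and C9 bears O3, C8, the hydrogen and the trifluoromethyl group. Both C8 and C9 are drawn with a defined configuration.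

The geometries come from B3LYP-D3(BJ)/def2-SVP; the barriers, electronic energies in the gas phase, count from the separated molecules. This step's barrier is 18.1 kcal/mol at B3LYP-D3(BJ)/def2-SVP and 20.2 kcal/mol at ωB97M-V/def2-TZVP: it moves by +2.1 kcal/mol. For that change the class's median is +4.8 kcal/mol over 357 steps computed alike; eight of ten lie between +3.5 kcal/mol and +6.6 kcal/mol; this step lies under the lower end of that span. For a next step of this class computed alike: add the class's median to the barrier at B3LYP-D3(BJ)/def2-SVP and allow for 1.8 kcal/mol: so near the sum came to the barrier at ωB97M-V/def2-TZVP in eight of ten or more of these steps. On this step itself 18.1 kcal/mol with the median added gives 22.9 kcal/mol, 2.7 kcal/mol from the 20.2 kcal/mol at ωB97M-V/def2-TZVP: outside that allowance.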